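Which bonds have to be made and broken in `O=[S:9]1(=O)[CH2:2][CH:5]=[CH:4][CH:1]=[C:6](C2CC2)[CH2:7]1>>O=[S:9]=O.C1CC1[C:6](/[CH:1]=[CH:4]\[CH:5]=[CH2:2])=[CH2:7]`, and what barrier does the step carry? As drawn, from left to right, this step is a cheletropic loss of sulfur dioxide from a 2,7-dihydrothiepine 1,1-dioxide to a hexa-1,3,5-triene whose middle double bond is cis along the chain. C2-S9 and C7-S9 are the two bonds that break, and no two atoms that are apart in the reactant become bonded. The reactant is a seven-membered ring of S9, C2, C5, C4, C1, C6 and C7. S9 carries two oxygens by double bonds and is joined to the two methylene carbons, C2 and C7. Double bonds join C5 to C4 and C1 to C6, and C4-C1 is the single bond between them. C5, C4 and C1 each bear one hydrogen, and C6 bears a cyclopropyl group. With both carbon-sulfur bonds gone, S9 departs with its two oxygens as sulfur dioxide. In the open chain of six carbons, C2-C5, C4-C1 and C6-C7 each rise to a double bond, while C5-C4 and C1-C6 each drop to a single bond. C2 and C7 are the methylene ends of that chain. Geometries from B3LYP-D3(BJ)/def2-SVP; on them electronic energies in the gas phase, barriers from the reactant at its lowest located minimum. From B3LYP-D3(BJ)/def2-SVP to ωB97M-V/def2-TZVP this step's barrier goes from 20.8 kcal/mol to 37.5 kcal/mol: by +16.7 kcal/mol. Computed alike, 137 steps of its class show a median move of +16.9 kcal/mol; eight of ten of those steps lie between +16.2 kcal/mol and +17.3 kcal/mol: this step lies inside that span. Take what B3LYP-D3(BJ)/def2-SVP gives for the barrier of a next step computed alike, add the class's median, and the result estimates the ωB97M-V/def2-TZVP barrier within an allowance of 0.7 kcal/mol: no fewer than eight of ten counted steps lay within the allowance. This step's own barriers, 20.8 kcal/mol at B3LYP-D3(BJ)/def2-SVP and 37.5 kcal/mol at ωB97M-V/def2-TZVP, differ by 16.7 kcal/mol; adding the median gives 37.7 kcal/mol and leaves 0.2 kcal/mol: within the allowance. This step is one of the 137 steps counted.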